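In `C/[CH:8]=[N:6]/O.[H]/N=[CH:5]/[NH:1]C>>[H]/N=[CH:5]/[CH:8](C)[N:6](O)[NH:1]C`, which bonds have to be made and broken between the labelled atoms, and how far does the barrier depend on the kind of calculation?

The steps of one class all share one pattern of changing bonds between the same elements; in this step a carbon-carbon bond forms, a nitrogen-nitrogen bond forms, a carbon-nitrogen bond breaks and a carbon-nitrogen double bond becomes a single bond; the members are steps that start from two molecules, taken from a public data set and computed anew. The sorting looks at the changing bonds and at which of them share an atom, at nothing beyond in the molecules; the members hold up to 10 non-hydrogen atoms.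

C5-C8 and N1-N6 are the two bonds to be made, N1-C5 is the one to be broken, and C8-N6 drops to a single bond. Now look at what sits on those atoms. `C/[CH:8]=[N:6]/O` is the oxime of acetaldehyde: C8 carries a methyl group and a hydrogen, and N6 carries a hydroxyl group. `[H]/N=[CH:5]/[NH:1]C` is a formamidine: C5 carries a hydrogen and a double bond to an unlabelled nitrogen with its own hydrogen, and N1 carries a methyl group and a hydrogen. At the saddle point the reacting atoms C5, C8, N6 and N1 form a ring of four atoms. The product `[H]/N=[CH:5]/[CH:8](C)[N:6](O)[NH:1]C` is an open chain. In it C5 now bears C8 in place of N1, C8 bears C5 and N6 beside its methyl group and hydrogen, N6 bears C8, N1 and the hydroxyl group, and N1 is bound to N6.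

Barriers from the separated molecules, in electronic energy, in the gas phase, on geometries optimised at B3LYP-D3(BJ)/def2-SVP. 83.1 kcal/mol at B3LYP/def2-SVP, 76.5 kcal/mol at B3LYP-D3(BJ)/def2-SVP: this step's barrier moves by -6.6 kcal/mol between the two. Among the 44 steps of its class computed alike the median move is -6.6 kcal/mol; between -7.7 kcal/mol and -5.5 kcal/mol lie eight of ten: this step lies inside that span. The barrier at B3LYP-D3(BJ)/def2-SVP of a next step computed alike is estimated by its barrier at B3LYP/def2-SVP with the class's median added, give or take 1.1 kcal/mol: in the class itself that held for eight of ten or more of the steps. With nothing added this step's barriers at B3LYP/def2-SVP and at B3LYP-D3(BJ)/def2-SVP lie 6.6 kcal/mol apart; adding the median gives 76.5 kcal/mol and leaves 0.0 kcal/mol: within the allowance. This step belongs to the 44 steps counted.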